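`CC(=O)[C:1]1=[C:4](C)[CH2:9][S:2](=O)(=O)[CH2:8]1>>CC(=O)[C:1]([C:4](C)=[CH2:9])=[CH2:8].O=[S:2]=O`

`CO[C:1]1=[C:4](C)[CH2:9][S:2](=O)(=O)[CH2:8]1>>CO[C:1]([C:4](C)=[CH2:9])=[CH2:8].O=[S:2]=O`

One class holds both reactions shown: taken from left to right as drawn, either one is a cheletropic loss of sulfur dioxide from a 3-sulfolene to a diene.

Common to both reactions is the ring on the left-hand side: five-membered, with one sulfur atom and four carbon atoms, and with two oxygen atoms on the sulfur. On the right-hand side of each reaction that ring is gone, and two molecules stand in its place: sulfur dioxide, which holds S2, and an open-chain diene, which holds C8, C1, C4 and C9 in one chain. The changes between the two sides are the same in both members. C9-S2 and C8-S2 break. C9-C4 rises to a double bond, C1-C8 rises to a double bond, and C4-C1 drops to a single bond. The one group that is changed stands on C1. In the acetyl member C1 carries an acetyl group, bonded through its carbonyl carbon; in the methoxy member C1 carries a methoxy group, bonded through its oxygen. On each side, then, the group sits directly on an atom whose bonds change. On the left-hand side C1 is a ring carbon next to C8, the atom bonded to S2; on the right-hand side C1 is an inner carbon of the diene, between C4 and the methylene end C8.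

Two reaction energies within 1.0 kcal/mol of each other are too close to call; otherwise the more negative one is named as the lower; only the medium changes; the reaction energies stay electronic and at B3LYP-D3(BJ)/def2-SVP; the structures of reactants and products were optimised once, in the gas phase, and both media use them; either member's reaction energy is a difference between the separate, relaxed molecules of the two sides: right-hand side less left-hand side.

In the gas phase the reaction energy of the acetyl member is 11.9 kcal/mol and that of the methoxy member 5.0 kcal/mol: a difference of 6.9 kcal/mol, and the methoxy member lies lower.

For the reaction energy in a conductor-like polarizable continuum model of toluene the calculation returns 14.1 kcal/mol for the acetyl member and 7.0 kcal/mol for the methoxy member: a difference of 7.1 kcal/mol, and the methoxy member lies lower.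

The difference, the methoxy member's reaction energy less the acetyl member's, is what a formal exchange would cost or give: the methoxy member's reaction forwards together with the acetyl member's backwards.

Between the gas phase and the conductor-like model of toluene the shifts in reaction energy are +2.2 kcal/mol for the acetyl member, +2.0 kcal/mol for the methoxy member; the difference was -6.9 kcal/mol and becomes -7.1 kcal/mol: a change of 0.2 kcal/mol.

The count for this class covers 365 pairs built from 285 reactions: by size, reaction energies shift by 1.7 kcal/mol in the median and differences change by 0.2 kcal/mol; eight in ten differences change by no more than 0.5 kcal/mol; of 269 pairs with a lower member in the gas phase, that member is still the lower in the conductor-like model of toluene in 262, the other one in none, and the call is too close in 7; that count includes this pair.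

On a further pair from this class, take the difference as it stands in the gas phase and use that value in the conductor-like model of toluene: eight pairs out of ten stay within 0.5 kcal/mol; the ranking is kept in 262 of 269 ranked pairs; one reaction energy alone shifts by 1.7 kcal/mol in the median, at least double the 0.2 kcal/mol of a difference; the counts compare one setting with the other and give no verdict on the continuum model.

This pair's own difference changes by 0.2 kcal/mol between the two settings, within the rule's 0.5 kcal/mol; and the methoxy member keeps the lower reaction energy from the gas phase to the conductor-like model of toluene.

How often such an estimate holds was counted on some computed cases of the class; for further cases it may hold less often.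

The def2-SVP basis is too small for the bonds of oxidised sulfur. B3LYP-D3(BJ)/def2-SVP puts the gas-phase reaction energies too low: on the same geometries ωB97M-V/def2-TZVP gives +19.7 kcal/mol for the acetyl member and +14.5 kcal/mol for the methoxy member.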